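Bonds to track in `c1cc[n:6]c(C2CCC2)c1.[CH2:2]1[O:3][O:4]1>>c1cc[n+:6]([O-:3])c(C2CCC2)c1.[CH2:2]=[O:4]`: N6-O3 forms, O3-O4 breaks, O3-C2 breaks. The step drawn here, read from left to right, is an oxidation of a pyridine at nitrogen to its N-oxide by a dioxirane. The pyridine is a six-membered ring with one nitrogen, N6, which carries two ring carbons as neighbours and no substituent. One of those neighbours bears a cyclobutyl group, a four-membered carbon ring joined through one of its carbons; the other neighbour carries a hydrogen. The dioxirane is the parent compound, a three-membered ring of one methylene carbon and two oxygens, with just two hydrogens on the carbon. Its carbon is C2 and its oxygens are O3 and O4; C2 is bonded to both oxygens, and O3 and O4 are bonded to each other. O3 is the oxygen handed over to N6. New in the product is N6-O3, with a formal plus on N6 and a formal minus on O3, now a terminal oxygen. The other product is formaldehyde, in which O4-C2 rises to a double bond. The geometries come from B3LYP-D3(BJ)/def2-SVP; the barriers, electronic energies in the gas phase, count from the separated molecules. Between M06-2X/def2-TZVP and ωB97M-V/def2-TZVP this step's barrier moves by -3.5 kcal/mol: from 22.8 kcal/mol to 19.3 kcal/mol. In its class the 33 steps computed alike have a median move of -3.4 kcal/mol; eight of ten of those steps lie between -3.6 kcal/mol and -3.2 kcal/mol: this step lies inside that span. Take the barrier at M06-2X/def2-TZVP of a next step computed alike and add the median of its class; the barrier at ωB97M-V/def2-TZVP should lie within 0.2 kcal/mol of that: no fewer than eight of ten counted steps lay within the allowance. With nothing added this step's barriers at M06-2X/def2-TZVP and at ωB97M-V/def2-TZVP lie 3.5 kcal/mol apart; adding the median gives 19.4 kcal/mol and leaves 0.1 kcal/mol: within the allowance. None of the 33 steps counted is this step.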